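Question: for the cycloaddition `CC[C:1]([CH:5]=[CH2:3])=[CH2:7].O=C/[CH:6]=[CH:9]/Cl>>CC[C:1]1=[CH:5][CH2:3][C@@H:9](Cl)[C@H:6](C=O)[CH2:7]1`, how high is the barrier, how long are the two forming bonds at the saddle point, and where on the way from reactants to product does that saddle point lie?

On seeing the structures, the forecaster thought of a cycloaddition in which both new bonds would form in a single step. The forecaster reasoned that the aldehyde group should leave one component short of electrons, and that the ethyl group should make the other somewhat richer in them. From that pairing it expected a barrier of middling height. The forecaster argued that the exo arrangement and the s-cis shape should each add something to the climb. The forecaster judged that the pairing of the ethyl-adjacent end with the carbon next to the aldehyde would be the less well matched orientation, and that this should add a little again. On the geometry, the forecaster expected two unequal forming bonds. It reasoned that the chloro and ethyl groups would work against the pull of the aldehyde group, so that the difference should stay moderate. The forecaster expected C3-C9 to be the tighter contact and C7-C6 the wider one. It pictured a saddle point that would look like neither side of the reaction, and guessed a central one.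

Now the structures and the calculation. To fix names, partner A is `[CH2:3]=[CH:5][C:1](=[CH2:7])CC`, which bears C1, C3, C5 and C7, and partner B is `O=C/[CH:6]=[CH:9]/Cl`, which bears C6 and C9. As drawn, C3-C9 forms and C7-C6 forms, so a six-membered carbon ring closes. Within that ring C5-C1 rises to a double bond, while C3-C5 drops to a single bond, C1-C7 drops to a single bond and C9-C6 drops to a single bond.

The geometry comes next. The optimised saddle point, exo with six reacting atoms in a ring and with the aldehyde carbonyl s-cis to the C9-C6 double bond, has a C3-C9 distance of 2.09 Å at the transition state. On this contact, the forecast of 2.20 Å for C3-C9 is 0.11 Å longer than the calculated value and counts as a hit. At the other end of the ring the calculation finds a C7-C6 distance of 2.49 Å. The forecast of 2.36 Å for C7-C6 is 0.13 Å shorter than the calculated value and counts as a hit. For reference, the finished ring shows a C3-C9 distance of 1.53 Å at the product end of the path and a C7-C6 distance of 1.55 Å.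

The energy can now be taken up. A word on conventions: energies are given in electronic energy at ωB97M-V/def2-TZVP//B3LYP-D3(BJ)/def2-SVP in the gas phase, unless something else is named, and a barrier is counted from the separated molecules. Getting from the two free molecules to the saddle point costs an 18.2 kcal/mol barrier in electronic energy above the separated molecules at ωB97M-V/def2-TZVP//B3LYP-D3(BJ)/def2-SVP in the gas phase. Concerning this height, the blind forecast of 18.5 kcal/mol for the barrier in electronic energy above the separated molecules at ωB97M-V/def2-TZVP//B3LYP-D3(BJ)/def2-SVP in the gas phase lies 0.3 kcal/mol over the calculated value and counts as a hit. Beyond the saddle point the ring closure comes with a reaction energy in electronic energy between the separate, relaxed molecules of the two sides at ωB97M-V/def2-TZVP//B3LYP-D3(BJ)/def2-SVP in the gas phase that comes to -48.2 kcal/mol.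

What remains is the place of the saddle point along the way. For what follows, by bond order is meant the Wiberg bond order in the IAO basis, by charge the IAO charge, at B3LYP-D3(BJ)/def2-SVP. Of the two new bonds, C3-C9 stands at 43% of its change in bond order at the transition state, and C7-C6 stands at 26% of its change in bond order. In the computed bond orders, the two forming bonds have made 34% of their change in bond order on average. The bonds of the old pi system can be followed in the same way: the saddle point carries a C5-C1 bond order of 1.33, a C3-C5 bond order of 1.46 and a C1-C7 bond order of 1.54. The double bond of partner B is found with a C9-C6 bond order of 1.41. As to the position, the blind forecast that the transition state would be central does not hold: the transition state is early.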